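Let us start with what is drawn. The diene `[CH2:7]=[CH:6]/[CH:3]=[CH:4]/COC` carries a methoxymethyl group on C4, while its other end, C7, is a plain methylene. In the partner `O=C/[CH:5]=[CH:9]/Cl` the aldehyde group sits on C5 and the chlorine on C9. C7-C9 forms and C4-C5 forms, so a cyclohexene ring closes. C3-C6 rises to a double bond, while C3-C4, C6-C7 and C5-C9 drop to single bonds. The product is `COC[C@H]1C=CC[C@H](Cl)[C@H]1C=O`, with the methoxymethyl, aldehyde and chloro groups on three neighbouring ring carbons. The reacting atoms form a ring of six atoms at the transition state, and the approach is endo.

What would we say before any number? The forecaster reasoned that the aldehyde makes the alkene a good acceptor and that the methoxymethyl group donates only weakly. It thought that the chlorine on C9 should add to the climb compared with the alkene that lacks it. For the reaction energy the forecaster argued that trading two pi bonds for two sigma bonds should release a great deal. It expected the three neighbouring groups, and the lost conjugation of chlorine with the enal, to take a bit of that back.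

Now we need an energy, and a convention for it: what follows is electronic energy at ωB97M-V/def2-TZVP on geometries from B3LYP-D3(BJ)/def2-SVP in the gas phase wherever nothing else is named, with each barrier counted from the separated molecules. For the saddle point the calculation gives a 15.8 kcal/mol barrier in electronic energy above the separated molecules at ωB97M-V/def2-TZVP//B3LYP-D3(BJ)/def2-SVP in the gas phase. On the climb: the blind forecast of 18.0 kcal/mol for the barrier in electronic energy above the separated molecules at ωB97M-V/def2-TZVP//B3LYP-D3(BJ)/def2-SVP in the gas phase came out 2.2 kcal/mol too high. Across the whole step we find a reaction energy in electronic energy between the separate, relaxed molecules of the two sides at ωB97M-V/def2-TZVP//B3LYP-D3(BJ)/def2-SVP in the gas phase that comes to -46.5 kcal/mol. The blind forecast of -33.0 kcal/mol for the reaction energy in electronic energy between the separate, relaxed molecules of the two sides at ωB97M-V/def2-TZVP//B3LYP-D3(BJ)/def2-SVP in the gas phase came out 13.5 kcal/mol too high.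

The same saddle point can be quoted in other kinds of energy. With the vibrational ground level included we get a 17.9 kcal/mol barrier in electronic energy with zero-point energy above the separated molecules at ωB97M-V/def2-TZVP//B3LYP-D3(BJ)/def2-SVP in the gas phase. The enthalpy of activation is the enthalpy of the transition state minus that of the starting point, thermal contributions included. Here it is a 16.9 kcal/mol barrier in enthalpy above the separated molecules at ωB97M-V/def2-TZVP//B3LYP-D3(BJ)/def2-SVP in the gas phase. Next on the board comes a 31.6 kcal/mol barrier in free energy (harmonic, 1 atm) above the separated molecules at ωB97M-V/def2-TZVP//B3LYP-D3(BJ)/def2-SVP in the gas phase. Treating the low modes differently leaves us with a 32.2 kcal/mol barrier in free energy (low modes after Grimme, 1 atm) above the separated molecules at ωB97M-V/def2-TZVP//B3LYP-D3(BJ)/def2-SVP in the gas phase, and changing the standard state as well gives a 30.3 kcal/mol barrier in free energy (low modes after Grimme, 1 M) above the separated molecules at ωB97M-V/def2-TZVP//B3LYP-D3(BJ)/def2-SVP in the gas phase.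

Last, from where do we count? The two partners form a complex on the way in, and from it the computed climb is an 18.2 kcal/mol barrier in electronic energy above the complex of the two partners at ωB97M-V/def2-TZVP//B3LYP-D3(BJ)/def2-SVP in the gas phase.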